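`C=[C:6]([CH:5]=[C:2](C)C)[N:9](C)N`

N9-C2 and C2-C5 are the bonds at stake in `C=[C:6]([CH:5]=[C:2](C)C)[N:9](C)N>>C=[C:6]1[CH-:5][C:2](C)(C)[N@@+:9]1(C)N`. The bonds that change in this step: a carbon-nitrogen bond forms and a carbon-carbon double bond becomes a single bond; the members of its class, steps that start from one molecule, drawn from a public data set and recomputed here, share this pattern. In the steps of one class the same bonds change and the same ones share an atom; the members have at most 10 non-hydrogen atoms.

The reactant is an open chain of four carbon atoms with two carbon-carbon double bonds, one at each end of the chain. At one end, a methylene group is double-bonded to C6. At the other end stands C2, which carries two methyl groups and is double-bonded to C5. C5 lies between C2 and C6 and bears one hydrogen. C6 carries the nitrogen N9, and N9 in turn carries a methyl group and an amino group. Along the chain, N9 and C2 stand three bonds apart, with C6 and C5 between them. The reactant has no formal charges.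

In the product, the new bond N9-C2 closes a four-membered ring, and C2-C5 drops to a single bond. N9, now bonded to four atoms, bears a formal positive charge and is drawn as a stereocentre. C5, with its one hydrogen, bears a formal negative charge. C2 now holds N9, C5 and its two methyl groups.

Electronic energies in the gas phase, barriers from the minimum at the reactant end of the path; both levels on geometries from B3LYP-D3(BJ)/def2-SVP. Between B3LYP/def2-SVP and B3LYP-D3(BJ)/def2-SVP this step's barrier moves by -1.9 kcal/mol: from 61.9 kcal/mol to 60.0 kcal/mol. The class's own record, 96 steps computed alike: a median move of -0.4 kcal/mol, eight of ten from -1.3 kcal/mol to +0.4 kcal/mol: this step lies under the lower end of that span. In the median the class hardly moves, by -0.4 kcal/mol: what matters is the allowance; take the barrier at B3LYP/def2-SVP of a next step computed alike and add the median of its class; the barrier at B3LYP-D3(BJ)/def2-SVP should lie within 0.9 kcal/mol of that: eight of ten or more of the counted steps lay inside. If nothing is added, this step's barrier at B3LYP/def2-SVP is 1.9 kcal/mol off the one at B3LYP-D3(BJ)/def2-SVP; once the median is added the distance is 1.5 kcal/mol (the sum: 61.5 kcal/mol): outside the allowance. The 96 steps counted include this step.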